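Which bonds change when this azimine meets bromoacetylene, and what sits at each reacting atom?

Let us start with the drawing, which carries the substituents on every reacting atom: `C/[N:9]=[N+:2](\C)[N-:7]c1cc(F)cc(F)c1.Br[C:8]#[CH:3]>>C[N:9]1[N:2](C)[N:7](c2cc(F)cc(F)c2)[C:8](Br)=[CH:3]1`.

As drawn, from left to right, this step is a 1,3-dipolar cycloaddition of an azimine to an alkyne.

The azimine is an open chain of three nitrogen atoms. N9, at one end, carries a methyl group and is drawn double-bonded to N2. The central atom N2 carries a methyl group of its own and the formal positive charge. N7, at the other end, carries the formal negative charge and a phenyl ring with a fluorine atom on each of the two positions meta to N7. The alkyne has two different carbons: C8 carries bromine, and C3 carries hydrogen.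

Two bonds form, and each joins an end of the nitrogen chain to one alkyne carbon. N9-C3 forms between the methyl-bearing nitrogen and the hydrogen-bearing carbon. N7-C8 forms between the aryl-bearing nitrogen and the bromine-bearing carbon. N9-N2 drops to a single bond. C3-C8, drawn triple in the alkyne, is drawn double in the product. The product is a five-membered ring of N9, N2, N7, C8 and C3, and its drawing shows no formal charge on N2 or N7.

A barrier is counted from the separated molecules; the structures are the gas-phase ones throughout, and a solvent model is laid on them in single-point calculations; one level serves throughout, B3LYP-D3(BJ)/def2-SVP, and the energies are electronic.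

This step's barrier stands at 10.9 kcal/mol in the gas phase and at 12.8 kcal/mol in a conductor-like polarizable continuum model of acetonitrile: a change of +1.9 kcal/mol.

With 406 steps of this class counted, a median shift of +3.6 kcal/mol is found, and a span of +1.4 kcal/mol to +5.9 kcal/mol for eight of ten; this step is one of the counted; it lies within that span.

If a further step of this class is in question, the estimate of the barrier in the conductor-like model of acetonitrile is the value in the gas phase plus 3.6 kcal/mol, plus or minus 2.3 kcal/mol, the farthest that the span runs from its median; that margin is on the change of medium alone; with 2.3 kcal/mol of margin on 3.6 kcal/mol, eight cases of ten share the sign of the shift, while its size runs from +1.4 kcal/mol to +5.9 kcal/mol.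

Taking this step as the case, 10.9 kcal/mol plus 3.6 kcal/mol is 14.5 kcal/mol; computed in the conductor-like model of acetonitrile, the barrier is 12.8 kcal/mol; the two lie 1.7 kcal/mol apart, inside the margin; without the 3.6 kcal/mol of the rule the gap is 1.9 kcal/mol.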